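Which bonds have to be made and broken in `c1c[n:2][c:9]([N:1]=[N+:8]=[N-:6])cc1C1CCCC1>>c1c[n:2]2[n:6][n:8][n:1][c:9]2cc1C1CCCC1`, and how high is the barrier of that step?

The step drawn here, read from left to right, is an azide-tetrazole ring closure.

The one bond to be made is N2-N6, and the drawn structures show no bond that breaks. C9-N1, a single bond as drawn on the left, gains double-bond character on the right.

Now the reactant, atom by atom. It is a six-membered pyridine ring with N2 as its ring nitrogen, and N2 bears no substituent. C9 is the ring carbon next to N2, and it bears the azide group, attached through N1. The azide is a chain of three nitrogens: N1 is bonded to C9 and to N8, N8 stands in the middle with a formal positive charge, and N6 stands at the end with a formal negative charge. Going on round the ring from C9, the next carbon bears hydrogen, and the one beyond it bears a cyclopentyl group. The two remaining ring carbons bear hydrogen. The cyclopentyl group holds no labelled atom.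

Read along the atoms from N2 through C9, N1 and N8 to N6: that is a chain of five atoms, so joining its two ends closes a ring. The product has a new five-membered ring of four nitrogens and one carbon, fused to the six-membered ring along the link between N2 and C9. N2 now has three ring neighbours, N6 is bonded to N2 and N8, and the product is drawn with no formal charges.

Counted from the reactant at its lowest located minimum: electronic energies, gas phase, geometries from B3LYP-D3(BJ)/def2-SVP throughout.

Between B3LYP-D3(BJ)/def2-SVP and B3LYP-D3(BJ)/def2-TZVP this step's barrier moves by -0.1 kcal/mol: from 20.2 kcal/mol to 20.1 kcal/mol.

The 355 steps of its class computed alike show -0.1 kcal/mol in the median for that change, eight of ten between -0.5 kcal/mol and +0.7 kcal/mol: this step lies inside that span.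

The class's median move, -0.1 kcal/mol, is small: what counts on a next step of this class computed alike is the allowance: the barrier at B3LYP-D3(BJ)/def2-SVP with the median added came within 0.8 kcal/mol of the barrier at B3LYP-D3(BJ)/def2-TZVP in eight of ten or more of these steps.

Held against this step: the sum, 20.1 kcal/mol, lies 0.0 kcal/mol from the barrier at B3LYP-D3(BJ)/def2-TZVP, 20.1 kcal/mol: inside the allowance.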